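`C/[N:9]=[N+:2](\C)[N-:8]c1ccccc1F.Cl[C:1]#[CH:3]`

The ring of atoms in which the bonds change has five members at the saddle point, N9, N2, N8, C3 and C1, and the step that builds it is `C/[N:9]=[N+:2](\C)[N-:8]c1ccccc1F.Cl[C:1]#[CH:3]>>C[N:9]1[N:2](C)[N:8](c2ccccc2F)[CH:3]=[C:1]1Cl`. Three of the five come from `C/[N:9]=[N+:2](\C)[N-:8]c1ccccc1F`, a chain of three nitrogen atoms. N9 carries a methyl group and is drawn with a double bond to N2; N2 carries a methyl group of its own and the formal positive charge; N8 carries the formal negative charge and a benzene ring with fluorine on the carbon next to the point of attachment. The other two atoms come from `[CH:3]#[C:1]Cl`, where a triple bond joins C1, which bears the chlorine, to C3, which bears the hydrogen. In drawn order the chain runs N9, N2, N8, and its two ends are the atoms that reach the carbons: N9 goes to C1 and N8 goes to C3. Two bonds form, N9-C1 and N8-C3, and N2, in the middle of the chain, takes no new partner. No bond breaks as drawn. N9-N2 drops to a single bond, and C1-C3 drops to a double bond. N2-N8 is drawn as a single bond on both sides of the arrow. The product `C[N:9]1[C:1](Cl)=[CH:3][N:8](c2ccccc2F)[N:2]1C` is a five-membered ring of three nitrogen atoms and two carbon atoms, with one double bond, and no atom in it carries a formal charge. Each ring nitrogen has three single bonds: N9 to its methyl group, N2 and C1; N2 to its methyl group, N9 and N8; N8 to the fluorophenyl group, N2 and C3. The chlorine stays on C1, the hydrogen stays on C3, and the ring closes with N9 next to the chlorine-bearing carbon and N8 next to the hydrogen-bearing one.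

No structure was relaxed in a solvent: each number there rests on single points at the gas-phase geometries and is set against the gas phase; energies are electronic, at B3LYP-D3(BJ)/def2-SVP, the barrier counted from the complex of the two partners; 0.5 kcal/mol or less counts as about the same. The calculation assigns this step a barrier of 14.5 kcal/mol in the gas phase. Acetonitrile raises the barrier by 1.8 kcal/mol in the conductor-like model and raises it by 0.4 kcal/mol in SMD: the second counts as about the same as in the gas phase. Toluene raises the barrier by 1.0 kcal/mol in the conductor-like model and lowers it by 0.6 kcal/mol in SMD. Of the two solvents in the conductor-like model, acetonitrile gives the higher barrier, by 0.8 kcal/mol. By charge is meant the IAO charge. The labelled atoms are, as drawn, N9, N2 and N8 of the nitrogen chain and C1 and C3 of the triple bond, and at them N9-C1 and N8-C3 form, N9-N2 drops to a single bond and C1-C3 drops to a double bond. At the transition state the labelled atoms bear 0.24 e less charge, signs aside, than at the reactant end of the path. Take 100 steps computed alike whose labelled atoms bear over 0.10 e less charge, signs aside, at the transition state: acetonitrile in the conductor-like model lowers the barrier in 31 of them, leaves it about the same in 35 and raises it in 34; this step is among the 34 with the higher barrier; in SMD acetonitrile leaves this step's barrier about the same.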